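Study notes, starting from what hangs on the reacting atoms in `Br[C:4]#[N+:5][O-:2].CO[C:7]1=[CH:3]C(=O)CCC1>>CO[C@@:7]12CCCC(=O)[C@@H:3]1[C:4](Br)=[N:5][O:2]2`: a bromine on C4, a methoxy group on C7, and a ketone carbon bonded to C3.

As drawn, from left to right, this step is a 1,3-dipolar cycloaddition of a nitrile oxide to an alkene.

The nitrile oxide `[O-:2][N+:5]#[C:4]Br` is a short chain of bromine, C4, N5 and O2, with C4-N5 drawn as a triple bond, a formal plus charge on N5 and a formal minus charge on O2. The alkene `CO[C:7]1=[CH:3]C(=O)CCC1` has its C3-C7 double bond inside a six-membered carbon ring; the other ring atoms are the ketone carbon and three methylene groups, and C3 carries one hydrogen. Two bonds form: C4-C3 and O2-C7. C3-C7 drops to a single bond. In the product `CO[C@@:7]12CCCC(=O)[C@@H:3]1[C:4](Br)=[N:5][O:2]2`, C4-N5 is drawn as a double bond and the formal charges on N5 and O2 are gone. There, C7 carries the methoxy group, O2, C3 and a ring methylene group, and C3 and C7 are drawn with defined stereochemistry. At the saddle point the reacting atoms form a ring of five atoms.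

As its zero a barrier has the separated molecules; every barrier here is an electronic energy at B3LYP-D3(BJ)/def2-SVP; the structures are the gas-phase ones throughout, and a solvent model is laid on them in single-point calculations.

For this step a barrier of 5.3 kcal/mol in the gas phase stands beside one of 7.6 kcal/mol in a conductor-like polarizable continuum model of acetonitrile; that makes a shift of +2.3 kcal/mol.

Taking the 1,540 counted steps of the class together, eight of ten shifts lie from +0.8 kcal/mol to +3.0 kcal/mol, around a median of +1.6 kcal/mol; this step is one of the counted; it lies within that span.

Should a further step of the class come up, the class's rule gives that step's barrier in the conductor-like model of acetonitrile as the one in the gas phase plus 1.6 kcal/mol, plus or minus 1.4 kcal/mol, the farthest that the span runs from its median; the margin speaks of the shift alone and leaves open whether the continuum model is right; with 1.4 kcal/mol of margin on 1.6 kcal/mol, eight cases of ten share the sign of the shift, while its size runs from +0.8 kcal/mol to +3.0 kcal/mol.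

With this step's own numbers the rule reads 5.3 kcal/mol plus 1.6 kcal/mol, or 6.9 kcal/mol; in the conductor-like model of acetonitrile the calculation finds 7.6 kcal/mol, and that leaves 0.7 kcal/mol, inside the margin; with nothing added the gap would be 2.3 kcal/mol.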